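Start with what is drawn. The reaction for the trifluoromethoxy member is `C[N-:5][N+:8]#[C:6]C(F)(F)F.C[C:1](C)=[CH:7]OC(F)(F)F>>C[N:5]1[N:8]=[C:6](C(F)(F)F)[C:1](C)(C)[C@H:7]1OC(F)(F)F`. One partner, `C[N-:5][N+:8]#[C:6]C(F)(F)F`, carries a methyl group on N5 and a trifluoromethyl group on C6. The alkene `C[C:1](C)=[CH:7]OC(F)(F)F` has two methyl groups on C1, and C7 carries one hydrogen and the trifluoromethoxy group, with its oxygen bonded straight to C7. The cyanomethyl member takes the alkene `C[C:1](C)=[CH:7]CC#N` in its place, where C7 carries a methylene that holds the cyano group. Everything else stays as it was.

Two bonds form: C6-C1 and N5-C7. C1-C7 drops to a single bond and C6-N8 drops from a triple to a double bond, so a five-membered ring closes through N5, N8, C6, C1 and C7. The group that was changed sits directly on C7, an atom that gains a bond.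

From these structures the forecaster reasoned that the trifluoromethyl group makes C6 the electrophilic end of its molecule. It thought that the barrier would hang on how well the alkene could supply electrons and carry positive charge at C7. The forecaster pictured C6-C1 running ahead of N5-C7, with that charge lingering on C7. The cyano group should pull on the alkene through the methylene and offer C7 no help. The oxygen of the trifluoromethoxy group should still lend C7 its lone pairs, though its own trifluoromethyl group would weaken them. The forecaster concluded that the trifluoromethoxy member would have the lower barrier, and that the weakened oxygen would keep the gap moderate.

Energies come next: the level is ωB97M-V/def2-TZVP//B3LYP-D3(BJ)/def2-SVP in the gas phase, the energies are given in electronic energy and a barrier is counted from the separated molecules, unless something else is named. On the order of the two barriers, the blind forecast that the trifluoromethoxy member would have the lower barrier does not hold: the barrier in electronic energy above the separated molecules at ωB97M-V/def2-TZVP//B3LYP-D3(BJ)/def2-SVP in the gas phase for the cyanomethyl member, 6.2 kcal/mol, is lower than that for the trifluoromethoxy member, 9.5 kcal/mol. The blind forecast of 2.5 kcal/mol for the gap by which the trifluoromethoxy member would lie below the other, both barriers taken in electronic energy above the separated molecules at ωB97M-V/def2-TZVP//B3LYP-D3(BJ)/def2-SVP in the gas phase, came out 5.8 kcal/mol too large. With the cyanomethyl group swapped for the trifluoromethoxy group on C7, the barrier in electronic energy above the separated molecules at ωB97M-V/def2-TZVP//B3LYP-D3(BJ)/def2-SVP in the gas phase of the trifluoromethoxy member lies 3.3 kcal/mol above that of the cyanomethyl member.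

Now the transition states themselves. By bond order is meant the Wiberg bond order in the IAO basis, at B3LYP-D3(BJ)/def2-SVP. The changed group stands on C7. The bond to ask about is N5-C7, and then C6-C1, at the other end of the alkene. The two members are about the same in the mean share of their change in bond order that the two forming bonds have made, the share of its change in bond order that C6-C1 has made and the share of its change in bond order that N5-C7 has made, all at the transition state. The transition state is early in both members.

How evenly do the two new bonds come in? The synchronicity at the transition state of the cyanomethyl member, 0.91, is larger than that at the transition state of the trifluoromethoxy member, 0.85.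

The step ends at the closed rings, `CN1N=C(C(F)(F)F)C(C)(C)[C@H]1OC(F)(F)F` for the trifluoromethoxy member and `CN1N=C(C(F)(F)F)C(C)(C)[C@H]1CC#N` for the cyanomethyl member. The reaction energy in electronic energy between the separate, relaxed molecules of the two sides at ωB97M-V/def2-TZVP//B3LYP-D3(BJ)/def2-SVP in the gas phase for the cyanomethyl member, -74.4 kcal/mol, is higher than that for the trifluoromethoxy member, -77.0 kcal/mol. Finally, the barrier in electronic energy above the separated molecules at B3LYP-D3(BJ)/def2-SVP in the gas phase for the trifluoromethoxy member, 3.5 kcal/mol, is higher than that for the cyanomethyl member, 0.1 kcal/mol.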